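Bonds to make and break in `COCc1cccc[c:3]1-[c:8]1[n:5][o:9][c:7](=O)[o:4]1>>COCc1cccc[c:3]1[N:5]=[C:8]=[O:4].O=[C:7]=[O:9]`: C3-N5 forms, while C3-C8, N5-O9 and C7-O4 break. As drawn, from left to right, this step is a loss of carbon dioxide from a dioxazolone to an isocyanate (the Lossen type).

Left side, one molecule: a benzene ring carrying a five-membered heterocycle, the dioxazolone, with one nitrogen, two oxygens and two carbons in that ring. Walking round it: C8 is bonded to N5 and O4, N5 to O9, O9 to C7, and C7 back to O4. C7 also bears a carbonyl oxygen outside the ring, an atom with no label. C8 is the heterocycle's one link to the benzene ring, through C3, a ring carbon with no hydrogen. The benzene carbon next to C3 carries a methoxymethyl group: a methylene joined to an oxygen that bears a methyl.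

Right side, two separate molecules: the aryl isocyanate and carbon dioxide. Cutting N5-O9 and C7-O4 splits the heterocycle into two fragments, one with N5, C8 and O4, the other with O9, C7 and the carbonyl oxygen. C3 passes from C8 to N5. In the isocyanate, N5 is bonded to C3 and C8, and C8 is bonded to N5 and O4, giving the chain C3, N5, C8, O4. C8-O4 rises to a double bond. In carbon dioxide, C7 stands between O9 and the unlabelled oxygen, and O9-C7 rises to a double bond.

Both levels are run on one set of geometries, from B3LYP-D3(BJ)/def2-SVP; a reaction energy is the difference between the separate, relaxed molecules of the two sides; the comparison is of electronic energies in the gas phase. From B3LYP-D3(BJ)/def2-SVP to ωB97M-V/def2-TZVP this step's reaction energy goes from -42.5 kcal/mol to -39.9 kcal/mol; the shift is +2.6 kcal/mol. Among the 256 steps counted for this class, the shift has its median at +3.1 kcal/mol; +2.8 kcal/mol to +3.5 kcal/mol holds eight of ten; this step is among those counted and lies under that span. On a further step of the class, add 3.1 kcal/mol to its reaction energy at B3LYP-D3(BJ)/def2-SVP to estimate the one at ωB97M-V/def2-TZVP; 0.4 kcal/mol is the margin, as far as that span reaches from the median; the margin tells how well the one level can stand in for the other in this class, not how accurate either is. Worked on this step, -42.5 kcal/mol plus 3.1 kcal/mol makes -39.4 kcal/mol; the value computed at ωB97M-V/def2-TZVP is -39.9 kcal/mol; the two values lie 0.5 kcal/mol apart, outside the margin.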